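`CO[C:2]([O:5][C@@H:8](c1cccc(F)c1)[CH:9]=[CH2:1])=[CH2:7]`

C2 carries a methoxy group, the oxygen O5 and the methylene end C7. O5 is also bonded to C8, and C8 bears a hydrogen, a phenyl ring with one fluorine atom on it, and a vinyl group made of C9 and its terminal carbon C1. The step as drawn is `CO[C:2]([O:5][C@@H:8](c1cccc(F)c1)[CH:9]=[CH2:1])=[CH2:7]>>CO[C:2](=[O:5])[CH2:7][CH2:1]/[CH:9]=[CH:8]\c1cccc(F)c1`.

Which bonds have to change on the way to the right-hand side? C7-C1 forms as a new bond, and O5-C8 breaks. C2-O5 rises to a double bond, which gives the ester group of the product. C7-C2 drops to a single bond. C8-C9 rises to a double bond, and C9-C1 drops to a single bond, so the phenyl ring ends up on a carbon of the new alkene.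

What kind of step is this?

The step drawn here, read from left to right, is a Claisen-type [3,3]-sigmatropic rearrangement of an allyl vinyl or allyl aryl ether, sulfide or amine.

What shape does the calculation find at the saddle point? There the reacting atoms form a ring of six atoms, and the shape is a boat. The saddle point and the minima on both sides were optimised at B3LYP-D3(BJ)/def2-SVP in the gas phase. Every other level below is a single point on those geometries.

How high is the barrier on the level of the geometries, and what is the reaction energy? Unless something else is named, barriers are counted from the reactant at its lowest located minimum and given in electronic energy, in the gas phase, at B3LYP-D3(BJ)/def2-SVP. The calculation finds a barrier of 21.8 kcal/mol in electronic energy above the reactant at its lowest located minimum at B3LYP-D3(BJ)/def2-SVP in the gas phase. The step comes with a reaction energy of -37.8 kcal/mol in electronic energy between the reactant and the product, each at its lowest located minimum at B3LYP-D3(BJ)/def2-SVP in the gas phase.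

What does a second functional give on the same basis set? The single point with PBE0-D3(BJ)/def2-SVP has a barrier of 25.0 kcal/mol in electronic energy above the reactant at its lowest located minimum at PBE0-D3(BJ)/def2-SVP//B3LYP-D3(BJ)/def2-SVP in the gas phase. For the two ends of the step it has a reaction energy of -39.4 kcal/mol in electronic energy between the reactant and the product, each at its lowest located minimum at PBE0-D3(BJ)/def2-SVP//B3LYP-D3(BJ)/def2-SVP in the gas phase. From B3LYP-D3(BJ)/def2-SVP to PBE0-D3(BJ)/def2-SVP//B3LYP-D3(BJ)/def2-SVP the barrier, counted from the reactant at its lowest located minimum, rises by 3.2 kcal/mol; both barriers are in electronic energy in the gas phase.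

The next level differs in both functional and basis set. What does it give for this saddle point? The single point with ωB97X-D/6-311+G(d,p) has a barrier of 26.6 kcal/mol in electronic energy above the reactant at its lowest located minimum at ωB97X-D/6-311+G(d,p)//B3LYP-D3(BJ)/def2-SVP in the gas phase. For the two ends of the step it has a reaction energy of -39.6 kcal/mol in electronic energy between the reactant and the product, each at its lowest located minimum at ωB97X-D/6-311+G(d,p)//B3LYP-D3(BJ)/def2-SVP in the gas phase. From B3LYP-D3(BJ)/def2-SVP to ωB97X-D/6-311+G(d,p)//B3LYP-D3(BJ)/def2-SVP the barrier, counted from the reactant at its lowest located minimum, rises by 4.8 kcal/mol; both barriers are in electronic energy in the gas phase.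

One question remains: what comes out when that functional stays and the basis set is exchanged? The single point with ωB97X-D/def2-TZVP has a barrier of 27.4 kcal/mol in electronic energy above the reactant at its lowest located minimum at ωB97X-D/def2-TZVP//B3LYP-D3(BJ)/def2-SVP in the gas phase. For the two ends of the step it has a reaction energy of -38.6 kcal/mol in electronic energy between the reactant and the product, each at its lowest located minimum at ωB97X-D/def2-TZVP//B3LYP-D3(BJ)/def2-SVP in the gas phase. From B3LYP-D3(BJ)/def2-SVP to ωB97X-D/def2-TZVP//B3LYP-D3(BJ)/def2-SVP the barrier, counted from the reactant at its lowest located minimum, rises by 5.6 kcal/mol; both barriers are in electronic energy in the gas phase.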